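`C(=[CH:2]\[c:4]1nc2[n:7]([c:6]1-[c:8]1[c:3](cc(c[cH:5]1)OC)OC)cccc2)/C(=O)/C=C/c1ccccc1`
`c1ccc(cc1)/C=C/C(/C=[CH:11]/[c:16]1nc2[n:10]([c:9]1-[c:17]1[c:15]([O:14]C)cc(c[c:13]1OC)OC)[cH:12]ccc2)=O`
`c12cc[n+:18]([O-:19])[c:20](-[c:25]3[c:23](ccc[c:22]3[O:21]C)OC)[c:24]1nccc2-c1ccc(cc1F)F`

We start with a benzene ring joined by the single bond C6-C8 to a five-membered ring, and that five-membered ring shares an edge with a six-membered ring, with N7 at the fusion; this is molecule A, `C(=[CH:2]\[c:4]1nc2[n:7]([c:6]1-[c:8]1[c:3](cc(c[cH:5]1)OC)OC)cccc2)/C(=O)/C=C/c1ccccc1`. A neural network potential named OrbMol v2 produced both geometries and energies. A methoxy group sits across the benzene ring from C8, and a chain of alkene, ketone and alkene, ending in a phenyl ring, hangs from C4. Of the four atoms beside the axis of molecule A, C3 bears a methoxy group, C5 bears a hydrogen, C4 bears an alkene or imine carbon and N7 belongs to a fused ring.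

The next case has the same plan, with a benzene ring joined through C17-C9 to a five-membered ring fused to a six-membered ring at N10; this is molecule B, `c1ccc(cc1)/C=C/C(/C=[CH:11]/[c:16]1nc2[n:10]([c:9]1-[c:17]1[c:15]([O:14]C)cc(c[c:13]1OC)OC)[cH:12]ccc2)=O`. Across the benzene ring from C17 sits another methoxy group, and the chain on C16 again runs through alkene and ketone to a phenyl ring. Next to the axis of molecule B, C13 bears a methoxy group, C15 bears a methoxy group, N10 belongs to a fused ring and C16 bears an alkene or imine carbon.

The last case joins a benzene ring through C25-C20 to a six-membered ring that holds N18 and shares an edge with a second six-membered ring; this is molecule C, `c12cc[n+:18]([O-:19])[c:20](-[c:25]3[c:23](ccc[c:22]3[O:21]C)OC)[c:24]1nccc2-c1ccc(cc1F)F`. That second ring carries a phenyl ring with two fluorine atoms, well away from C20. Around C25-C20 of molecule C, C24 belongs to a fused ring, N18 bears an N-oxide oxygen, C22 bears a methoxy group and C23 bears a methoxy group. Each shows a rotation about the bond that joins two aromatic rings, through the plane.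

How do the barriers rank across these three axes, given what flanks each one? Gas-phase electronic energy is meant, counted from the starting minimum.

We find a saddle point 19.3 kcal/mol above the start for molecule A. A single starting conformer stands behind each barrier. At the saddle point C4 of molecule A faces C5 and N7 faces C3. At the saddle point the twist of one ring against the other of molecule A comes to 5°; it is about 60° before the turn and about 60° after the turn. On the edge where C4 of molecule A faces C5, the closest contact at the transition state is H2···H5 at 1.89 Å. The end minus the start of molecule A comes to 0.0 kcal/mol, and the two count as level. One saddle point was computed per molecule, and more may exist.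

Now we put the second case on the board and turn its benzene ring about C17-C9. We read a barrier of 30.1 kcal/mol for molecule B. Going through the plane brings C15 of molecule B past N10 and C13 past C16. The angle between the two ring planes of molecule B is about 60° before the turn, 4° at the saddle and about 65° after the turn. Where C15 of molecule B passes N10, the nearest approach is O14···H12 at 2.00 Å. A turn about C16-C11 of molecule B comes with the motion. The end of molecule B lies 1.1 kcal/mol above the start. The potential imitates ωB97M-V/def2-TZVPD.

Last, we turn the benzene ring about C25-C20 and follow its methoxy groups and the oxygen O19 on the board. Our final climb reaches a saddle point 35.4 kcal/mol above the start for molecule C. At the transition state C22 of molecule C faces N18 and C23 faces C24. The angle between the two ring planes of molecule C moves from about 70° through 11° at the saddle point to about 70°. At the saddle point, where C22 of molecule C meets N18, O21···O19 is down to 2.44 Å. O21-C22 of molecule C turns as well on the way. End minus start of molecule C is 0.1 kcal/mol, too little to call one the lower. The barriers rise in the order molecule A, molecule B, molecule C.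

We take one last look at the whole board: the first two cases carry the long chain ending in a phenyl ring, and the third carries the phenyl ring with its two fluorine atoms on the fused rings. The molecules differ in more than the groups next to the axis.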